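`C[N:5]=[CH2:6].[O:7]=[NH+:8][O-:9]`

Two bonds have to be made in this reaction: C6-O7 forms and N5-O9 forms. No bond of the drawn structures breaks outright. The partners are the imine `C[N:5]=[CH2:6]`, in which N5 carries a methyl group and is drawn with a double bond to the methylene carbon C6, and the three-atom unit `[O:7]=[NH+:8][O-:9]`, in which the central N8 bears a hydrogen and a formal positive charge, O9 a formal negative charge, and O7 is drawn with a double bond to N8. O7 goes to C6 and O9 goes to N5, so a ring closes, and the product is `C[N:5]1[O:9][NH:8][O:7][CH2:6]1`. Its ring holds five atoms: N5, O9, N8, O7 and C6. In the drawn product every ring bond is single; C6-N5 drops to a single bond, and N8-O7 drops to a single bond as well. The reacting atoms form the same ring of five atoms at the transition state.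

The structures leave several things open. How high does the energy stand along the way from the complex to the ring? Where on that way does the transition state lie? Which of the two new bonds has come further there? Does the path pass through one stage or through several?

Two conventions come before any number. For the energies, unless something else is named, an energy here is an electronic energy at B3LYP-D3(BJ)/def2-SVP in the gas phase, and a barrier is counted from the complex of the two partners. For the bonds, by bond order is meant the Wiberg bond order in the IAO basis, by charge the IAO charge.

The place to look at the reactant end is the pair of contacts between the oxygen atoms and the imine atoms: at 3% of the stretch of the path in which the bonds change the electronic energy at B3LYP-D3(BJ)/def2-SVP in the gas phase is 21.7 kcal/mol above the complex of the two partners, with C6-O7 at 2.35 Å (bond order 0.07), N5-O9 at 2.38 Å (0.05). Next comes the question of how each contact turns into a bond. For the carbon-oxygen contact the calculation gives that C6-O7 reaches half of its change at 51% of the stretch of the path in which the bonds change. For the nitrogen-oxygen contact it gives that N5-O9 reaches half of its change at 64% of that stretch.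

Where is the top of the profile? According to the calculation, the transition state lies at 62% of that stretch, and judged by how far the bond changes have come, the transition state is central. Which new bond has come further at that point? By the bond orders, at the transition state, C6-O7 is further along than N5-O9. As for the form of the profile, the path has a single stage.

How high is the top? The calculation gives a barrier of 49.7 kcal/mol in electronic energy above the complex of the two partners at B3LYP-D3(BJ)/def2-SVP in the gas phase. A second treatment of the same geometries gives a barrier of 50.6 kcal/mol in electronic energy above the complex of the two partners at ωB97M-V/def2-TZVP//B3LYP-D3(BJ)/def2-SVP in the gas phase.

Beyond the top, what remains to be looked at is the ring close to its product form, again through the two new bonds and the energy: at 96% of the stretch of the path in which the bonds change the electronic energy at B3LYP-D3(BJ)/def2-SVP in the gas phase is 39.9 kcal/mol above the complex of the two partners, with C6-O7 at 1.44 Å (bond order 0.93), N5-O9 at 1.59 Å (0.84).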